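How high is the barrier on each path by which this molecule can rearrange, and what sets those paths apart?

Let us start with the drawing, before any energy comes in. The molecule is `CO[C:6]([O:4][C@@H:7](c1cccnc1)[CH:1]=[CH2:5])=[CH2:9]`. C6 carries a methoxy group and the oxygen O4, and a double bond joins it to the methylene end C9. O4 leads on to C7. C7 carries one hydrogen, a pyridyl ring and a vinyl group, made up of C1 and the methylene end C5. The two groups of any size therefore sit on C6 and C7, while C9 and C5 carry only hydrogens.

Now walk along the chain C9, C6, O4, C7, C1, C5. It has six atoms, with C9 and C5 at its two ends. The change as drawn is `CO[C:6]([O:4][C@@H:7](c1cccnc1)[CH:1]=[CH2:5])=[CH2:9]>>CO[C:6](=[O:4])[CH2:9][CH2:5]/[CH:1]=[CH:7]/c1cccnc1`. C9-C5 forms and O4-C7 breaks. In the same step C6-O4 rises to a double bond, C7-C1 rises to a double bond, and C9-C6 and C1-C5 each drop to a single bond.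

All four paths make C9-C5 and break O4-C7, so the fork lies elsewhere, and the paths go by their names. At the saddle point the reacting atoms form a ring of six, and these atoms lie roughly as in the chair form of cyclohexane or as in its boat form. The product is either the E-alkene `COC(=O)CC/C=C/c1cccnc1` or the Z-alkene `COC(=O)CC/C=C\c1cccnc1`. Combining the two choices gives the boat E-alkene path, the chair E-alkene path, the chair Z-alkene path and the boat Z-alkene path.

What would one expect from these structures? The forecaster judged that the place of the pyridyl ring in the cyclic array would control the order. The forecaster reasoned that a chair with the ring pseudo-equatorial would be the most comfortable arrangement and would lead to the E-alkene. It thought that a chair with the ring pseudo-axial would cost more and would lead to the Z-alkene. The forecaster argued that boat arrays would suffer eclipsing along the forming and breaking bonds and would sit above the chairs in general. It reasoned that a boat with the ring outward would give the E-alkene and would stay more tolerable than a boat leading to the Z-alkene. The forecaster expected that the barriers would rise in the order chair E-alkene path, chair Z-alkene path, boat E-alkene path and boat Z-alkene path.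

Unless the sentence names something else, read every energy as electronic energy at ωB97M-V/def2-TZVP on geometries from B3LYP-D3(BJ)/def2-SVP in the gas phase and every barrier as measured from the reactant at its lowest located minimum. The blind forecast that the barriers would rise in the order the chair E-alkene path, the chair Z-alkene path, the boat E-alkene path and the boat Z-alkene path does not hold: in rising order of the barrier in electronic energy above the reactant at its lowest located minimum at ωB97M-V/def2-TZVP//B3LYP-D3(BJ)/def2-SVP in the gas phase: the chair E-alkene path, 22.9 kcal/mol; the boat E-alkene path, 25.2 kcal/mol; the chair Z-alkene path, 27.0 kcal/mol, and the boat Z-alkene path, 27.7 kcal/mol, about the same.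

Put the two E-alkene paths side by side: the chair E-alkene path is favoured over the boat E-alkene path, of the paths computed, and the barrier in electronic energy above the reactant at its lowest located minimum at ωB97M-V/def2-TZVP//B3LYP-D3(BJ)/def2-SVP in the gas phase of the chair E-alkene path lies 2.3 kcal/mol below that of the boat E-alkene path. Keeping the chair shape and turning to the Z-alkene, the barrier in electronic energy above the reactant at its lowest located minimum at ωB97M-V/def2-TZVP//B3LYP-D3(BJ)/def2-SVP in the gas phase of the chair E-alkene path lies 4.1 kcal/mol below that of the chair Z-alkene path. Over all four paths the calculation gives a range of 4.8 kcal/mol between the lowest and the highest value of the barrier in electronic energy above the reactant at its lowest located minimum at ωB97M-V/def2-TZVP//B3LYP-D3(BJ)/def2-SVP in the gas phase in the series.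

What do the saddle points themselves look like? We read them through the two bonds drawn as forming and breaking, and here the bond orders are of Wiberg's kind, in the IAO basis, at B3LYP-D3(BJ)/def2-SVP. For the boat shape with the E-alkene, C9-C5 has covered 15% of the way to its product bond order at the transition state of the boat E-alkene path, and O4-C7 has covered 48% of the way to its product bond order. Beside it stands its chair partner: C9-C5 has covered 19% of the way to its product bond order at the transition state of the chair E-alkene path, and O4-C7 has covered 48% of the way to its product bond order. Turning to the Z-alkene in the chair shape, C9-C5 has covered 18% of the way to its product bond order at the transition state of the chair Z-alkene path, and O4-C7 has covered 46% of the way to its product bond order. With the boat shape, C9-C5 has covered 19% of the way to its product bond order at the transition state of the boat Z-alkene path, and O4-C7 has covered 49% of the way to its product bond order.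

As for the place of the saddle point along the path, the transition state is early in all four paths. How evenly do the two bonds move? In rising order of the synchronicity at the transition state: the boat E-alkene path, 0.49; the boat Z-alkene path, 0.55, and the chair Z-alkene path, 0.56, and the chair E-alkene path, 0.57, about the same.

Now look at the products. In rising order of the reaction energy in electronic energy between the reactant and the product, each at its lowest located minimum at ωB97M-V/def2-TZVP//B3LYP-D3(BJ)/def2-SVP in the gas phase: the boat E-alkene path, -37.8 kcal/mol, and the chair E-alkene path, -37.8 kcal/mol, about the same; the boat Z-alkene path, -36.4 kcal/mol, and the chair Z-alkene path, -36.4 kcal/mol, about the same.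

Does the reaction energy go along with the barrier here?

Among the four paths, in every pair that differs in both, the lower barrier in electronic energy above the reactant at its lowest located minimum at ωB97M-V/def2-TZVP//B3LYP-D3(BJ)/def2-SVP in the gas phase goes with the lower reaction energy between the reactant and the product, each at its lowest located minimum; in one further pair the barrier differs though the reaction energy does not.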